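Two bonds have to be made in `O=[C:2]=[C:6](Cl)Cl.CC[C:4]#[C:7]c1ccoc1>>CC[C:4]1=[C:7](c2ccoc2)[C:2](=O)[C:6]1(Cl)Cl`: C6-C4 and C2-C7. The molecule `O=[C:2]=[C:6](Cl)Cl` brings C2 and C6, with two chlorine atoms on C6 and the oxygen on C2, and `CC[C:4]#[C:7]c1ccoc1` brings C4 and C7. As drawn, C6-C2 drops to a single bond, and the triple bond C7-C4 ends as a double bond.

What is changed? C7 carries a 3-furyl group in `CC[C:4]#[C:7]c1ccoc1` and a cyclobutyl group in `CC[C:4]#[C:7]C1CCC1`. Everything else in the pair is identical, the ethyl group on C4 included. The varied group sits directly on C7, a reacting atom and one end of the new bond C2-C7. Two questions are open: what does this exchange do to the barrier, and does it touch C2-C7 alone or C6-C4 as well?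

How high is the barrier with each group? For the numbers from here on, here the level is ωB97M-V/def2-TZVP//B3LYP-D3(BJ)/def2-SVP in the gas phase, energies are told in electronic energy and a barrier is measured from the complex of the two partners, save where something else is named. In the calculation, from the cyclobutyl member to the 3-furyl member the barrier in electronic energy above the complex of the two partners at ωB97M-V/def2-TZVP//B3LYP-D3(BJ)/def2-SVP in the gas phase goes up by 2.2 kcal/mol, from 15.5 kcal/mol to 17.7 kcal/mol.

What does the bond at the varied carbon look like at each transition state? One convention comes in here: by bond order is meant the Wiberg bond order in the IAO basis, at B3LYP-D3(BJ)/def2-SVP. In the optimised structures, C2-C7 at the transition state of the 3-furyl member, 1.76 Å, is longer than that bond at the transition state of the cyclobutyl member, 1.69 Å. As for the progress of that same bond, the share of its change in bond order that C2-C7 has made at the transition state of the 3-furyl member, 52%, is smaller than that at the transition state of the cyclobutyl member, 58%.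

And C6-C4, the new bond at the carbon that keeps its ethyl group? Computed side by side, the two members are about the same in the C6-C4 distance and the share of its change in bond order that C6-C4 has made, all at the transition state.

Which of the two new bonds has come further within each member? Here, at the transition state of the 3-furyl member, C2-C7 is further along than C6-C4, and at the transition state of the cyclobutyl member, C2-C7 is further along than C6-C4. As for the place on the path, the transition state is early in both members.

Where does the step end? The paths close to `CCC1=C(c2ccoc2)C(=O)C1(Cl)Cl` and `CCC1=C(C2CCC2)C(=O)C1(Cl)Cl`, and in the calculation the reaction energy in electronic energy between the minima at the two ends of the path at ωB97M-V/def2-TZVP//B3LYP-D3(BJ)/def2-SVP in the gas phase for the cyclobutyl member, -53.2 kcal/mol, and that for the 3-furyl member, -53.8 kcal/mol, are about the same.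

How do the barrier and the C2-C7 distance stand to each other in this pair?

In this pair the lower barrier in electronic energy above the complex of the two partners at ωB97M-V/def2-TZVP//B3LYP-D3(BJ)/def2-SVP in the gas phase goes with the shorter C2-C7 distance at the transition state.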